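I start with the groups next to the metal, in a ketone on a pyrrole ring meeting an iridium hydride: `CC1(C)C=C(n2cccc2[C:4](C)=[O:5])c2cc(C#N)ccc2O1.[IrH+:3]<-1<-2<-3<-4<-5([N:7](CC[NH2:6]5)S(=O)(=O)C)<-[cH]5[cH]4[cH]3[cH]2[cH-]15>>CC1(C)C=C(n2cccc2[C@@H:4](C)[OH:5])c2cc(C#N)ccc2O1.[Ir+:3]<-1<-2<-3<-45(<-[cH]6[cH]4[cH]1[cH]2[cH-]36)[N:7](S(=O)(C)=O)CC[NH:6]5`. What holds Ir3? The ligands on Ir3 at the start include cyclopentadienyl and a mesylated ethylenediamine. Ir3 also carries H3, and N6 carries H6. Is the complex charged? The charges drawn on the metal and on its ring cancel, and the complex is neutral. I check the ketone next. C4 carries a methyl group and the pyrrole ring, and O5 is its carbonyl oxygen. The pyrrole nitrogen carries a chromene with a nitrile on its benzene ring. The drawing shows a transfer of two hydrogens, one from iridium and one from nitrogen, to a carbonyl group. Which atoms change partners? By the drawing, C4-H3 and O5-H6 form, and Ir3-H3 and N6-H6 break. The source of both energies and geometries is OrbMol v2, which is a neural network potential. The aromatic ring on C4 points away from the ring ligand of Ir3, and the opposite arrangement was not computed. At the start and at the end the two molecules form a single complex.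

The forecaster had the structures, the type of step, the method and a remark on the start, but no number. The forecaster pictured a concerted move in which the ketone stayed off the metal: H6 first held O5 by a hydrogen bond, then H3 went to C4 as H6 went to O5, with the hydride ahead. It took the start to be that hydrogen-bonded pair already, which left any gain from the partners' meeting outside the barrier. It judged C4 a poor hydride acceptor, as the electron-rich pyrrole nitrogen pushed density into the carbonyl, and it read bare cyclopentadienyl as a weaker donor than a permethylated ring. The mesyl group on N7, it reasoned, acidified N6-H6 only slightly but stabilised the amido product. It expected the help of the proton and the preorganised gas-phase complex still to keep the barrier moderate. Lost conjugation between carbonyl and pyrrole and an electron-poor amido complex made the step mildly uphill in its view, partly rescued by donation from nitrogen to metal and by an alcohol hydrogen bond to the metal-bound nitrogen. It reasoned that an uphill step with a weak acceptor implied a somewhat late saddle point, with H3 still tightly held by the heavy metal.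

Now the calculation, and H3 comes first. Where does it sit on the way over? The hydride still bridges metal and carbon at the saddle point, nearer to carbon, while the proton is on the move. In the starting form Ir3-H3 is 1.58 Å, at the top of the barrier 1.84 Å. C4-H3 is 1.25 Å at the top of the barrier and 1.10 Å in the final form. The guess for C4-H3 at the transition state, 1.50 Å, lay 0.25 Å too long, and the guess for Ir3-H3 at the transition state, 1.72 Å, was 0.12 Å too short. I turn to H6. N6-H6 runs from 1.02 Å in the starting form to 1.24 Å at the top of the barrier. O5-H6 is 0.97 Å in the final form. No length is given for O5-H6 in the transition structure, where the method is less sure. The angle N6-H6-O5 is 165° at the top of the barrier, and at the top of the barrier the angle Ir3-H3-C4 comes to 147°. Next I read the carbonyl. O5-C4 is 1.23 Å in the starting form, 1.33 Å at the top of the barrier and 1.43 Å in the final form. Then the nitrogens on the metal. Ir3-N6 is 2.08 Å at the top of the barrier, against 2.14 Å in the starting form and 1.96 Å in the final form. Ir3-N7 reads 2.07 Å at the top of the barrier, against 2.10 Å in the starting form and 2.00 Å in the final form. I finish with the energies. OrbMol v2 was fitted to ωB97M-V/def2-TZVPD, and a small network taught at that level on like steps corrected its electronic energies. Zero-point energy is not part of the electronic energies, and a hydrogen moves in this step. Gas-phase electronic energy is meant, measured from the starting form. The step climbs to a saddle point 28.8 kcal/mol above the start. The start is one located arrangement of the partners, in one conformer, which need not be the lowest. On the barrier the forecaster said 11.0 kcal/mol, which is 17.8 kcal/mol too low. The end lies 12.8 kcal/mol above the start. That leaves a return barrier of 16.0 kcal/mol. For end minus start the forecast stood at 4.0 kcal/mol, 8.8 kcal/mol too low. Just this one step of the cycle was calculated.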